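Student: In `C=[CH:5][O:9][CH2:3][N:6](C)CN>>[O:9]=[CH2:3].C=[CH:5][N:6](C)CN`, which bonds change, and how high is the barrier for this step?

Tutor: Look at the ring of four atoms in which everything happens: C5, O9, C3 and N6. In the reactant `C=[CH:5][O:9][CH2:3][N:6](C)CN`, three sides of that ring are already bonds. C5, the inner carbon of the vinyl group, is bonded to O9; O9 is bonded to the methylene carbon C3; C3 is bonded to N6. The amine nitrogen N6 also bears a methyl group and an aminomethyl group. The fourth side, N6-C5, is the new bond. Set the products beside this: `[O:9]=[CH2:3]` and `C=[CH:5][N:6](C)CN`. C5-O9 breaks, C3-N6 breaks, and C3-O9 rises to a double bond. The vinyl group is attached to oxygen in the reactant and to nitrogen in the product, and the methylene group with its oxygen is released as a molecule of its own.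

What do the drawn structures leave open? How close are N6 and C5 at the saddle point, how stretched are the two breaking bonds, and have the two breaking bonds come equally far?

For the distances, the calculation gives N6-C5 at 1.68 Å and C5-O9 at 1.74 Å and C3-N6 at 1.50 Å at the transition state. For the bonding we need a definition: by bond order is meant the Wiberg bond order in the IAO basis, by charge the IAO charge, at B3LYP-D3(BJ)/def2-SVP on the data set's geometries. Now compare the two bonds that break: the bond order of C5-O9 at the transition state, 0.54, is smaller than that of C3-N6, 0.90. The calculation also finds that at the transition state, C5-O9 is further along than C3-N6. For the new bond against the same partner, at the transition state, N6-C5 is further along than C3-N6. As shares of each bond's change, N6-C5 has made 59% of its change in bond order at the transition state, and C5-O9 has made 48% of its change in bond order. For the link between the methylene carbon and nitrogen, C3-N6 has made 11% of its change in bond order. What about the bond that becomes the carbonyl group? The calculation gives a bond order of 1.07 for C3-O9. Averaged over the ring, the three forming and breaking bonds have made 39% of their change in bond order on average, and the transition state is early.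

Does charge collect anywhere in the ring while the vinyl carbon is held between two heteroatoms? The calculation gives O9 with a charge of -0.54 e at the transition state and N6 with a charge of -0.03 e.

Now to your second question, the energies, with one convention to state: what follows is electronic energy at B3LYP-D3/TZVP in the gas phase wherever nothing else is named, with each barrier counted from the reactant as the data set optimised it on its own. The energies are the RGD1 data set's own, at B3LYP-D3/TZVP; the set assigned the saddle point to this reaction with a trained classifier and reports no path followed from it at a DFT level; bond orders and charges are ours, at B3LYP-D3(BJ)/def2-SVP on the data set's geometries. For the forward step the calculation gives a barrier of 55.6 kcal/mol in electronic energy at B3LYP-D3/TZVP in the gas phase (above the reactant as the data set optimised it on its own). How do the two sides compare? The calculation gives a reaction energy of 12.7 kcal/mol in electronic energy at B3LYP-D3/TZVP in the gas phase (between the molecules of the two sides, each as the data set optimised it on its own). For the way back, formaldehyde and the vinyl amine face a 42.9 kcal/mol reverse barrier in electronic energy at B3LYP-D3/TZVP in the gas phase (above the separate products, each as the data set optimised it on its own).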